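A: Here is the step as drawn: `CC(C)c1ccc(/[N:7]=[C:2](\C)[N:1]=[N+:8]=[N-:5])cc1>>CC(C)c1ccc(-[n:7]2[c:2](C)[n:1][n:8][n:5]2)cc1`. N7-N5 forms, and that new bond closes the ring. C2-N1 gains double-bond character, and N7-C2 and N1-N8 each drop to a single bond.

B: Where do those atoms sit in the open form?

A: N7 carries the isopropylphenyl ring and is joined to C2 by a double bond. C2 also carries the methyl group and N1. N1, N8 and N5 make up the azide group, with N5 at its end.

B: And the product?

A: The product holds a five-membered ring of one carbon and four nitrogens, with the methyl group on the carbon and the isopropylphenyl ring on a nitrogen.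

A: As drawn, from left to right, this step is an azide-tetrazole ring closure.

B: Which structures do the energies rest on?

A: The saddle point and the minima on both sides were optimised at B3LYP-D3(BJ)/def2-SVP, and every other level is a single point on those structures. The level is B3LYP-D3(BJ)/def2-SVP in the gas phase and the energies are given in electronic energy, unless something else is named; a barrier is counted from the reactant at its lowest located minimum.

B: Then two questions are open. How far does the barrier shift from level to level on those structures, and how high is it at each one? What does the first single point do?

A: In electronic energy in the gas phase, the change from B3LYP-D3(BJ)/def2-SVP to B3LYP/6-31G(d)//B3LYP-D3(BJ)/def2-SVP lowers the barrier, counted from the reactant at its lowest located minimum, by 1.2 kcal/mol.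

B: And the next single point, on the same basis set?

A: In electronic energy in the gas phase, the change from B3LYP-D3(BJ)/def2-SVP to B3LYP-D3(BJ)/6-31G(d)//B3LYP-D3(BJ)/def2-SVP lowers the barrier, counted from the reactant at its lowest located minimum, by 2.0 kcal/mol.

B: Then the three remaining levels, one at a time.

A: In electronic energy in the gas phase, the change from B3LYP-D3(BJ)/def2-SVP to M06-2X/6-311+G(d,p)//B3LYP-D3(BJ)/def2-SVP raises the barrier, counted from the reactant at its lowest located minimum, by 2.5 kcal/mol.

B: The next one?

A: In electronic energy in the gas phase, the change from B3LYP-D3(BJ)/def2-SVP to PBE0-D3(BJ)/def2-SVP//B3LYP-D3(BJ)/def2-SVP moves the barrier, counted from the reactant at its lowest located minimum, by 0.6 kcal/mol, which counts as about the same.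

B: And the last?

A: In electronic energy in the gas phase, the change from B3LYP-D3(BJ)/def2-SVP to ωB97X-D/def2-TZVP//B3LYP-D3(BJ)/def2-SVP raises the barrier, counted from the reactant at its lowest located minimum, by 2.1 kcal/mol.

B: Those are the shifts. What are the barriers themselves, in that same order, behind the value at the geometry's own level?

A: Keeping the structures of the saddle point and of the minima on both sides as B3LYP-D3(BJ)/def2-SVP gave them, the barrier in electronic energy above the reactant at its lowest located minimum in the gas phase is 13.9 kcal/mol at B3LYP-D3(BJ)/def2-SVP, 12.7 kcal/mol at B3LYP/6-31G(d), 11.9 kcal/mol at B3LYP-D3(BJ)/6-31G(d), 16.4 kcal/mol at M06-2X/6-311+G(d,p), 14.5 kcal/mol at PBE0-D3(BJ)/def2-SVP and 16.0 kcal/mol at ωB97X-D/def2-TZVP.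

B: Now the reaction energies. What does the step come to from the open azide form to the ring, at the geometry's own level?

A: The step has a reaction energy in electronic energy between the separate, relaxed molecules of the two sides at B3LYP-D3(BJ)/def2-SVP in the gas phase that comes to -12.5 kcal/mol.

B: And at the single points, in the same order as before?

A: The calculation has a reaction energy in electronic energy between the separate, relaxed molecules of the two sides at B3LYP/6-31G(d)//B3LYP-D3(BJ)/def2-SVP in the gas phase that comes to -14.9 kcal/mol. Next comes a reaction energy in electronic energy between the separate, relaxed molecules of the two sides at B3LYP-D3(BJ)/6-31G(d)//B3LYP-D3(BJ)/def2-SVP in the gas phase that comes to -15.8 kcal/mol. Then there is a reaction energy in electronic energy between the separate, relaxed molecules of the two sides at M06-2X/6-311+G(d,p)//B3LYP-D3(BJ)/def2-SVP in the gas phase that comes to -16.9 kcal/mol.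

B: And the two that remain?

A: One is a reaction energy in electronic energy between the separate, relaxed molecules of the two sides at PBE0-D3(BJ)/def2-SVP//B3LYP-D3(BJ)/def2-SVP in the gas phase that comes to -17.1 kcal/mol. The other is a reaction energy in electronic energy between the separate, relaxed molecules of the two sides at ωB97X-D/def2-TZVP//B3LYP-D3(BJ)/def2-SVP in the gas phase that comes to -17.1 kcal/mol.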